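On the left of `O=C(C(F)(F)F)[CH:6]=[CH2:2].C[C:8](=[O:5])[O:4][OH:7]>>O=C(C(F)(F)F)[C@H:6]1[CH2:2][O:7]1.C[C:8]([OH:5])=[O:4]`, C6 carries a carbonyl group whose carbon bears a trifluoromethyl group, and C2, its partner in the double bond, is a methylene end. In the peracid, O7 is bonded to O4 and to H7, O4 sits on C8, and C8 bears O5 and a methyl group.

Reading across the arrow, C2-O7 forms and C6-O7 forms, so O7 ends up on both alkene carbons. O7-O4 breaks and O7-H7 breaks, and H7-O5 forms. C2-C6 drops to a single bond, C8-O5 drops to a single bond, and O4-C8 rises to a double bond. One product holds a three-membered ring.

The step drawn here, read from left to right, is an epoxidation of an alkene by a peracid (the Prilezhaev reaction).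

The transition state joining these two ends is s-cis: the oxygen of the non-reacting carbonyl group on C6 lies on the same side of its bond to C6 as the double bond C2-C6.

How high is that saddle point? From where is its height counted? And how far does the number move when the structures stay and the method of the energy calculation changes?

The height needs a convention. What follows is electronic energy at ωB97M-V/def2-TZVP on geometries from B3LYP-D3(BJ)/def2-SVP in the gas phase wherever nothing else is named, with each barrier counted from the separated molecules. For this step the calculation gives a barrier of 29.3 kcal/mol in electronic energy above the separated molecules at ωB97M-V/def2-TZVP//B3LYP-D3(BJ)/def2-SVP in the gas phase.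

That opens the second question. The two partners also form a complex, and this minimum at the reactant end of the path is a starting point of its own. From it the path has a barrier of 35.3 kcal/mol in electronic energy above the complex of the two partners at ωB97M-V/def2-TZVP//B3LYP-D3(BJ)/def2-SVP in the gas phase.

How far apart do the two zeros lie on the level of the geometries? Counted from the complex of the two partners the barrier in electronic energy at B3LYP-D3(BJ)/def2-SVP in the gas phase is 9.2 kcal/mol higher than counted from the separated molecules. One caution: in a basis of this size each partner borrows the other's basis functions once the two are close, which lowers the complex and the transition state by a few kcal/mol against the separated molecules (basis-set superposition).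

The third question keeps the structures and changes the method alone. Keeping the structures of the saddle point and of the minima on both sides as B3LYP-D3(BJ)/def2-SVP gave them, the barrier in electronic energy above the separated molecules in the gas phase is 16.0 kcal/mol at B3LYP-D3(BJ)/def2-SVP, 18.7 kcal/mol at PBE0-D3(BJ)/def2-SVP, 20.5 kcal/mol at PBE0-D3(BJ)/def2-TZVP, 26.1 kcal/mol at ωB97X-D/6-311+G(d,p) and 29.3 kcal/mol at ωB97M-V/def2-TZVP.

Each alternative can also be set beside the level of the geometries. In electronic energy in the gas phase, the change from B3LYP-D3(BJ)/def2-SVP to PBE0-D3(BJ)/def2-SVP//B3LYP-D3(BJ)/def2-SVP raises the barrier, counted from the separated molecules, by 2.8 kcal/mol. Likewise, in electronic energy in the gas phase, the change from B3LYP-D3(BJ)/def2-SVP to PBE0-D3(BJ)/def2-TZVP//B3LYP-D3(BJ)/def2-SVP raises the barrier, counted from the separated molecules, by 4.5 kcal/mol. And in electronic energy in the gas phase, the change from B3LYP-D3(BJ)/def2-SVP to ωB97X-D/6-311+G(d,p)//B3LYP-D3(BJ)/def2-SVP raises the barrier, counted from the separated molecules, by 10.2 kcal/mol.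

Where does the step lead once the saddle point is passed?

The step shows a -47.3 kcal/mol reaction energy in electronic energy between the minima at the two ends of the path at B3LYP-D3(BJ)/def2-SVP in the gas phase.

The same step has a -48.0 kcal/mol reaction energy in electronic energy between the minima at the two ends of the path at ωB97M-V/def2-TZVP//B3LYP-D3(BJ)/def2-SVP in the gas phase.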